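What changes in the step `C[Si:4](C)(C)[O:8]/[CH:3]=[CH:2]\[C:5](c1ccoc1)=[O:7]>>C[Si:4](C)(C)[O:7]/[C:5](c1ccoc1)=[CH:2]\[CH:3]=[O:8]`, how high is its barrier in two kinds of calculation, and what does that say for a next step of its class? The bond to be made is O7-Si4, and the bond to be broken is O8-Si4. The step drawn here, read from left to right, is a 1,5-shift of a silyl group between the two oxygens of a silyl enol ether of a 1,3-dicarbonyl compound.

In the reactant, Si4 carries three methyl groups and O8, its one oxygen. O8 is bonded to C3, which bears one hydrogen and is joined by a double bond to C2. C2 also bears one hydrogen, and its single bond leads to C5. As drawn, O8 and C5 stand cis across that double bond. C5 is a ketone carbon: it holds O7 by a double bond, and its third bond goes to a furan ring, attached through a ring carbon that is not adjacent to the ring oxygen. The five atoms O8, C3, C2, C5 and O7 form the open chain between the two ends that Si4 connects. No bond of the furan ring and no bond to a methyl group stands among the changes.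

Four bonds of the chain change their order. C5-C2 rises to a double bond and C3-O8 rises to a double bond, while O7-C5 drops to a single bond and C2-C3 drops to a single bond. The product, `C[Si:4](C)(C)[O:7]/[C:5](=[CH:2]\[CH:3]=[O:8])c1ccoc1`, is again a silyl enol ether, now with the silyl group on O7 and a new aldehyde at C3, and O7 and C3 stand cis across the new double bond.

Gas phase, electronic energies, barriers from the reactant at its lowest located minimum; the geometries come from B3LYP-D3(BJ)/def2-SVP. The barrier of this step: 11.4 kcal/mol at B3LYP/def2-SVP; 10.4 kcal/mol at B3LYP-D3(BJ)/def2-SVP; the move, -1.0 kcal/mol. In its class, 96 steps computed alike, the same change comes to -0.3 kcal/mol in the median and to between -0.8 kcal/mol and +0.4 kcal/mol in eight of ten: this step lies under the lower end of that span. Between B3LYP/def2-SVP and B3LYP-D3(BJ)/def2-SVP the class's median move is small, -0.3 kcal/mol: on a next step of this class computed alike it is the allowance that counts: 0.7 kcal/mol around the barrier at B3LYP/def2-SVP with the median added, as in eight of ten or more of these steps. This step's own sum, 11.1 kcal/mol, misses its barrier at B3LYP-D3(BJ)/def2-SVP by 0.7 kcal/mol: within the allowance; that allowance is the span's longer side: a step can lie beyond the nearer end of the span and within the allowance; with nothing added the two barriers lie 1.0 kcal/mol apart; this step is itself among the 96 steps counted.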